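The bonds that have to be broken in `O=[S:8]1(=O)[CH2:3][CH:6]=[CH:10][C:1](c2cccnc2)=[CH:9][CH2:7]1>>O=[S:8]=O.c1cncc(/[C:1](=[CH:10]/[CH:6]=[CH2:3])[CH:9]=[CH2:7])c1` are C3-S8 and C7-S8; none has to be made between atoms that start apart. As drawn, from left to right, this step is a cheletropic loss of sulfur dioxide from a 2,7-dihydrothiepine 1,1-dioxide to a hexa-1,3,5-triene whose middle double bond is cis along the chain. The reactant is a seven-membered ring of one sulfur and six carbons. S8 carries two oxygens, each doubly bonded, and its two ring neighbours are the methylene carbons C3 and C7, each with two hydrogens. C3 is joined to C6, and C7 to C9. C6 and C10 are linked by a ring double bond, as are C1 and C9, and a single bond joins C10 to C1. C6, C10 and C9 each bear one hydrogen. C1 bears the one substituent on the ring's carbons, a pyridine ring bound through the carbon beta to the pyridine nitrogen. Sulfur leaves with its two oxygens as sulfur dioxide, a neutral molecule of three atoms. The six carbons now make an open chain running from C3 to C7. C3-C6 rises to a double bond, C10-C1 rises to a double bond, and C9-C7 rises to a double bond. C6-C10 drops to a single bond, and C1-C9 drops to a single bond. C3 and C7 are now methylene ends of the chain, and C1 carries the pyridine ring on the middle double bond. Both barriers count from the reactant at its lowest located minimum, at B3LYP-D3(BJ)/def2-SVP in the gas phase, with geometries and harmonic frequencies of that level; in this class one molecule passes through the saddle point. No vibration is ever at rest; what all of them keep at absolute zero is the zero-point energy, and its change enters the barrier. A correction of -2.8 kcal/mol leads from this step's barrier of 20.1 kcal/mol in electronic energy to 17.3 kcal/mol with zero-point energy. In the 109 steps counted for this class the median correction is -2.7 kcal/mol, four in five from -3.0 kcal/mol to -2.5 kcal/mol; this step's correction lies inside that range. An estimate for a further step of the class: its electronic barrier with 2.7 kcal/mol taken off, give or take 0.3 kcal/mol; at least four counted steps in five bear that out. Here: 20.1 kcal/mol less 2.7 kcal/mol leaves 17.4 kcal/mol, against 17.3 kcal/mol computed: 0.1 kcal/mol apart, inside the margin. On the same geometries the more reliable ωB97M-V/def2-TZVP gives this step an electronic barrier of 37.2 kcal/mol.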